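In `O=[C:4]1[CH2:6][C:7](Br)=[CH:1][C@@H:9](c2ccccc2)[O:2]1`, a phenyl group and one hydrogen sit on C9, which is also bonded to the ring oxygen O2 and to the alkene carbon C1. Bromine sits on C7, the other alkene carbon, and next to it stands the methylene carbon C6, which links C7 to the carbonyl carbon C4. The whole step as drawn is `O=[C:4]1[CH2:6][C:7](Br)=[CH:1][C@@H:9](c2ccccc2)[O:2]1>>O=[C:4]=[O:2].Br[C:7](=[CH2:6])/[CH:1]=[CH:9]/c1ccccc1`. The step drawn here, read from left to right, is a retro-hetero-Diels-Alder loss of carbon dioxide from a 3,6-dihydro-2-pyranone to a diene. The reactant is a six-membered ring, closed by the ester link between C4 and O2, and C9 is its one stereocentre. Two ring bonds break: C6-C4 and C9-O2. C4 leaves with O2 and its carbonyl oxygen as `O=[C:4]=[O:2]`, and O2-C4 rises to a double bond. In the remaining chain, C6-C7 rises to a double bond, C1-C9 rises to a double bond, and C7-C1 drops to a single bond. The diene `[CH2:6]=[C:7](Br)/[CH:1]=[CH:9]/c1ccccc1` runs from the methylene end at C6 to C9, now an alkene carbon, with C7 and the phenyl group drawn trans across C1-C9. All barriers rest on electronic energies from B3LYP-D3(BJ)/def2-SVP; nothing was optimised in a solvent model: the gas-phase geometries are kept, and the energy in such a model is computed on them as they are; the zero of every barrier is the reactant at its lowest located minimum. For this step a barrier of 25.9 kcal/mol in a conductor-like polarizable continuum model of acetonitrile stands beside one of 27.2 kcal/mol in the SMD (solvation model based on density) continuum model of acetonitrile; that makes a shift of +1.3 kcal/mol. Taking the 493 counted steps of the class together, the median shift of the barrier is +0.7 kcal/mol; eight of ten lie between +0.3 kcal/mol and +1.1 kcal/mol; this step is one of the counted; it lies above that span. Turning to a further step of this class, add 0.7 kcal/mol to its barrier in the conductor-like model of acetonitrile to estimate the one in the SMD model of acetonitrile, plus or minus 0.4 kcal/mol, the farthest that the span runs from its median; the margin tells how well the one model's barrier can stand in for the other's, nothing on either model's accuracy; at 0.4 kcal/mol the margin is over half of the median's 0.7 kcal/mol: the rule says which way the barrier shifts rather than how far. On the present step 25.9 kcal/mol plus 0.7 kcal/mol comes out at 26.6 kcal/mol; the barrier computed in the SMD model of acetonitrile is 27.2 kcal/mol; the two lie 0.6 kcal/mol apart, outside the margin; had nothing been added, 1.3 kcal/mol would lie between the two. On the same geometries the more reliable ωB97M-V/def2-TZVP puts this step's gas-phase barrier 7.4 kcal/mol higher than B3LYP-D3(BJ)/def2-SVP does.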